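I start with the drawing. In `c1ccc([C@H:9]([F:4])[CH2:1][SiH3:6])nc1`, C9 carries F4 and a 2-pyridyl ring, and its neighbour C1 carries the silyl group with Si6. In `CC(C)(C)[C@@H:9]([F:4])[CH2:1][SiH3:6]`, C9 carries F4 and a tert-butyl group, and C1 again carries the silyl group. That is the one change. I write the step out for the first member: `c1ccc([C@H:9]([F:4])[CH2:1][SiH3:6])nc1>>[F:4][SiH3:6].c1ccc([CH:9]=[CH2:1])nc1`. Si6-F4 forms. Si6-C1 breaks. C9-F4 breaks. C1-C9 rises to a double bond. The varied group sits directly on C9, a reacting atom.

What should a ring on C9 do, set against a tert-butyl group? The forecaster pictured positive charge building on C9 at the transition state. The forecaster reasoned that the 2-pyridyl ring would spread that charge and would conjugate with the forming double bond. The forecaster expected the tert-butyl group to give little help to that charge and to bring some cost of its own. The forecaster concluded that the 2-pyridyl member would have the lower barrier. It also guessed a size for the gap.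

Energies are given in electronic energy at ωB97M-V/def2-TZVP//B3LYP-D3(BJ)/def2-SVP in the gas phase, unless something else is named, and a barrier is counted from the reactant at its lowest located minimum. Now the ranking of the two members: the blind forecast that the 2-pyridyl member would have the lower barrier does not hold: the barrier in electronic energy above the reactant at its lowest located minimum at ωB97M-V/def2-TZVP//B3LYP-D3(BJ)/def2-SVP in the gas phase for the tert-butyl member, 29.6 kcal/mol, is lower than that for the 2-pyridyl member, 32.9 kcal/mol. The blind forecast of 4.0 kcal/mol for the gap by which the 2-pyridyl member would lie below the other, both barriers taken in electronic energy above the reactant at its lowest located minimum at ωB97M-V/def2-TZVP//B3LYP-D3(BJ)/def2-SVP in the gas phase, came out 7.3 kcal/mol too large. In the calculation, the barrier in electronic energy above the reactant at its lowest located minimum at ωB97M-V/def2-TZVP//B3LYP-D3(BJ)/def2-SVP in the gas phase of the tert-butyl member lies 3.3 kcal/mol below that of the 2-pyridyl member.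

I turn to the transition states next. Here by bond order is meant the Wiberg bond order in the IAO basis, at B3LYP-D3(BJ)/def2-SVP. The varied group stands on C9. The bond I ask about next is C9-F4, set against Si6-C1. C9-F4 is further along than Si6-C1 at the transition state of the 2-pyridyl member. I check the other member the same way. At the transition state of the tert-butyl member, Si6-C1 is less advanced than C9-F4.

Where on the path do these saddle points sit? The transition state is central in both members. Now I go through the shares, bond by bond. The two members are about the same in the mean share of their change in bond order that the three forming and breaking bonds have made, the share of its change in bond order that Si6-F4 has made, the share of its change in bond order that Si6-C1 has made, the share of its change in bond order that C9-F4 has made and the synchronicity, all at the transition state.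

I move on to the far end of the step, with the two products apart. The reaction energy in electronic energy between the separate, relaxed molecules of the two sides at ωB97M-V/def2-TZVP//B3LYP-D3(BJ)/def2-SVP in the gas phase for the 2-pyridyl member, -12.8 kcal/mol, is lower than that for the tert-butyl member, -11.4 kcal/mol.

I close with a second pair of barriers. The barrier in electronic energy above the reactant at its lowest located minimum at B3LYP-D3(BJ)/def2-SVP in the gas phase for the 2-pyridyl member, 34.8 kcal/mol, is higher than that for the tert-butyl member, 32.2 kcal/mol.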